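Everything starts from the drawing: `CC(=O)N(C)[CH2:8][CH2:9][O:5][CH:2]=[O:4]>>CC(=O)N(C)[CH:8]=[CH2:9].[O:5]=[CH:2][OH:4]`.

At first sight the forecaster pictured one cyclic motion with no charged intermediate in it. O4 would reach back and take H8 from C8, while C9 would let go of O5. The forecaster pictured a ring of six atoms running through H8, C8, C9, O5, C2 and O4.

Now read the drawing as a chemist planning the reaction would. On the left, C8 carries H8 and the amide nitrogen, and that nitrogen also bears a methyl group and an acetyl group. C9 is a methylene carbon joined to the ester oxygen O5. O5 is joined to C2, and C2 carries the carbonyl oxygen O4. On the right, C8 and C9 share a double bond, and formic acid has left with the former H8 on O4. H8-O4 forms, while H8-C8 and C9-O5 break. C8-C9 rises to a double bond, O5-C2 rises to a double bond, and C2-O4 drops to a single bond.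

As drawn, from left to right, this step is an ester pyrolysis (syn elimination of an acid from a carboxylic or carbonic ester).

The forecaster reasoned that two bonds would have to be stretched before the new bonds could pay back the cost. It reasoned that the new double bond would start to share in the nitrogen lone pair on the way up, and that this would ease the climb compared with a plain alkyl ester. It thought the exposed carbonyl oxygen of a formate would also help. The forecaster argued that the amide nitrogen would draw some electron density from C8, which would give no help to the positive character building at C9. On balance it expected a barrier somewhat below that of a simple alkyl ester.

On the shape, the forecaster pictured a fairly even transition state. C9-O5 should be stretched a good way toward cleavage, and H8 should have moved part of the way from C8 toward O4. Both bonds should be partly broken and neither should be gone, which should place the transition state centrally between the two ends.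

Now for the calculation. Energies are given in electronic energy at ωB97X-D/def2-TZVP//B3LYP-D3(BJ)/def2-SVP in the gas phase, unless something else is named, and a barrier is counted from the reactant at its lowest located minimum. Between the two sides of the drawing it places a 13.0 kcal/mol reaction energy in electronic energy between the separate, relaxed molecules of the two sides at ωB97X-D/def2-TZVP//B3LYP-D3(BJ)/def2-SVP in the gas phase. For the climb itself there is a 56.4 kcal/mol barrier in electronic energy above the reactant at its lowest located minimum at ωB97X-D/def2-TZVP//B3LYP-D3(BJ)/def2-SVP in the gas phase. The blind forecast of 43.0 kcal/mol for the barrier in electronic energy above the reactant at its lowest located minimum at ωB97X-D/def2-TZVP//B3LYP-D3(BJ)/def2-SVP in the gas phase came out 13.4 kcal/mol too low.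

Next, the geometry, beginning where the hydrogen leaves carbon. The optimised structures have an H8-C8 distance of 1.10 Å at the reactant end of the path and an H8-C8 distance of 1.32 Å at the transition state. The forecast of 1.33 Å for H8-C8 came out 0.01 Å too long, which counts as a hit.

The ester side comes next, with a C9-O5 distance of 1.44 Å at the reactant end of the path and a C9-O5 distance of 2.04 Å at the transition state. The forecast of 2.02 Å for C9-O5 came out 0.02 Å too short, which counts as a hit.

On the receiving oxygen, the path passes through an H8-O4 distance of 1.32 Å and ends with an H8-O4 distance of 0.99 Å at the product end of the path.

The bond orders are of Wiberg's kind, in the IAO basis and the charges are IAO charges, at B3LYP-D3(BJ)/def2-SVP. The bond order of H8-C8 at the transition state, 0.46, is larger than that of C9-O5, 0.35. The saddle point also has an H8-O4 bond order of 0.36 at the transition state, a C8-C9 bond order of 1.36 and an O5-C2 bond order of 1.50, along with a C2-O4 bond order of 1.44. The migrating hydrogen carries 0.14 e on H8 at the reactant end of the path and 0.27 e on H8 at the transition state. The ester oxygen carries -0.34 e on O5 at the reactant end of the path and -0.46 e on O5 at the transition state. The computed structure has an angle H8-C8-C9-O5 of 21° at the transition state. The path runs in one stage.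

How far have the bonds come at the top? H8-C8 has covered 53% of the way to its product bond order at the transition state, and C9-O5 has covered 62% of the way to its product bond order. H8-O4 has covered 46% of the way to its product bond order. On average the three forming and breaking bonds stand at 53% of their change in bond order. The blind forecast that the transition state would be central holds: the transition state is central.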